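Follow the step `COCC[C:9]#[CH:4].C[S:3][OH:7]>>COCC[C:9](=[CH2:4])[S@:3](C)=[O:7]` along its path: which bonds change, in what order, and how high is its barrier?

The bonds to be made are C4-H7 and C9-S3, and the bond to be broken is O7-H7. In `C[S:3][OH:7]`, the sulfur atom S3 carries a methyl group and O7, and H7 sits on O7. In `[CH:4]#[C:9]CCOC`, C4 is the terminal alkyne carbon, and C9 is the inner alkyne carbon, which carries the methoxyethyl chain. H7 ends on C4, which makes C4 a methylene end in `[CH2:4]=[C:9](CCOC)[S@:3](C)=[O:7]`. S3 ends on C9. C4-C9 is drawn triple in `[CH:4]#[C:9]CCOC` and double in `[CH2:4]=[C:9](CCOC)[S@:3](C)=[O:7]`. The link between sulfur and oxygen stays, drawn single in `C[S:3][OH:7]` and double in `[CH2:4]=[C:9](CCOC)[S@:3](C)=[O:7]`. The methyl group and the methoxyethyl chain are drawn alike on both sides. The atoms that take part are C4, C9, S3, O7 and H7.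

The step drawn here, read from left to right, is a syn addition of a sulfenic acid to an alkyne over five centres, giving the vinyl sulfoxide.

What follows is electronic energy at B3LYP-D3(BJ)/def2-SVP in the gas phase, with each barrier counted from the complex of the two partners, wherever nothing else is named. The bond orders are of Wiberg's kind, in the IAO basis. The path has a single stage.

The atoms to watch are H7, C4, C9 and S3. 3% of the way along the stretch of the path in which the bonds change, the electronic energy at B3LYP-D3(BJ)/def2-SVP in the gas phase lies 8.6 kcal/mol above the complex of the two partners; C4-H7 measures 1.90 Å (bond order 0.07), C9-S3 measures 2.80 Å (0.07), O7-H7 measures 0.99 Å (0.79).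

Where on this stretch does the transition state lie? 52% of the stretch of the path in which the bonds change lies before the transition state. What do C4-H7, C9-S3 and O7-H7 look like at that point? 52% of the way along the stretch of the path in which the bonds change, the electronic energy at B3LYP-D3(BJ)/def2-SVP in the gas phase lies 18.0 kcal/mol above the complex of the two partners; C4-H7 measures 1.45 Å (bond order 0.36), C9-S3 measures 2.37 Å (0.38), O7-H7 measures 1.16 Å (0.52).

How high is the climb to the transition state? The calculation puts it at a barrier of 18.0 kcal/mol above the complex of the two partners, in electronic energy at B3LYP-D3(BJ)/def2-SVP in the gas phase. Beside it stands a barrier of 20.5 kcal/mol above the complex of the two partners, in electronic energy at ωB97M-V/def2-TZVP//B3LYP-D3(BJ)/def2-SVP in the gas phase.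

How far have the bonds come at the transition state? Early or late is judged here by the bond orders: on average the three forming and breaking bonds have come 40% of their way at the transition state (early under 40%, late over 60%), which makes it central; the place on the way, in per cent of the stretch, is a second measure.

Do the bonds change together or one after the other? Along the path O7-H7 and C4-H7 change together. At the transition state, O7-H7 and C4-H7 are about equally far along. C4-H7 reaches half of its change at 55% of the stretch of the path in which the bonds change, and O7-H7 reaches half of its change at 55% of that stretch. For the bond between S3 and C9, C9-S3 reaches half of its change at 54% of that stretch.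

Now look again at H7, O7, C9 and S3. 98% of the way along the stretch of the path in which the bonds change, the electronic energy at B3LYP-D3(BJ)/def2-SVP in the gas phase lies 7.8 kcal/mol below the complex of the two partners; C4-H7 measures 1.10 Å (bond order 0.89), C9-S3 measures 2.01 Å (0.76), O7-H7 measures 1.97 Å (0.05). At 98% of that stretch the path is not yet at its end: the energy there lies 6.7 kcal/mol above the minimum at the product end of the path. The calculation gives a -14.5 kcal/mol reaction energy between the minima at the two ends of the path, in electronic energy at B3LYP-D3(BJ)/def2-SVP in the gas phase. The def2-SVP basis is too small for the bonds of oxidised sulfur. This step's reaction energy is better taken from ωB97M-V/def2-TZVP, which on the same geometries gives -22.5 kcal/mol.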